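One bond has to be made and two broken in `CC(=O)N1[CH2:4][CH:7]=[C:6](c2ccccc2Cl)[CH2:5]1>>CC(=O)n1[cH:4][cH:7][c:6](-c2ccccc2Cl)[cH:5]1.[H][H]`: H4-H5 forms, while H4-C4 and C5-H5 break. The step drawn here, read from left to right, is a loss of dihydrogen from a five-membered ring (a 1,4-elimination across the ring).

Read the drawing the way you would read any ring on a scheme. C4 and C5 are the two ring carbons bonded to the nitrogen, and that nitrogen carries the acetyl group. C6 bears the chlorophenyl group, and C7 links C6 to C4. In the starting material the ring has one double bond, C7-C6. In the product, C4-C7 rises to a double bond, C6-C5 rises to a double bond, and C7-C6 drops to a single bond. Nothing else appears in the equation; the ring alone gives up both hydrogens, as one molecule of dihydrogen.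

The saddle point and the minima on both sides were optimised at B3LYP-D3(BJ)/def2-SVP in the gas phase. Two further levels, B3LYP-D3(BJ)/def2-TZVP and ωB97X-D/6-311+G(d,p), are single points on those same structures. How high is the barrier to losing dihydrogen from this ring? How far does that number shift from level to level? And what is the energy of the whole step?

For the numbers, unless something else is named, an energy here is an electronic energy at B3LYP-D3(BJ)/def2-SVP in the gas phase and a barrier is counted from the reactant at its lowest located minimum. The shift to ask about comes ahead of the barriers themselves, and it concerns the level with another functional and another basis set. In the calculation, from B3LYP-D3(BJ)/def2-SVP to ωB97X-D/6-311+G(d,p)//B3LYP-D3(BJ)/def2-SVP the barrier, counted from the reactant at its lowest located minimum, rises by 4.7 kcal/mol; both barriers are in electronic energy in the gas phase.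

Now the barriers themselves, in the order of the levels. As computed, level after level on the same structures (the saddle point and the minima on both sides, from B3LYP-D3(BJ)/def2-SVP), the barrier in electronic energy above the reactant at its lowest located minimum in the gas phase reads 56.8 kcal/mol at B3LYP-D3(BJ)/def2-SVP, 57.8 kcal/mol at B3LYP-D3(BJ)/def2-TZVP and 61.5 kcal/mol at ωB97X-D/6-311+G(d,p).

That leaves the energy of the whole step, with the product ring and dihydrogen on the right-hand side. The calculation finds a reaction energy of 14.9 kcal/mol at B3LYP-D3(BJ)/def2-SVP in the gas phase, in electronic energy, between the separate, relaxed molecules of the two sides. Next comes a reaction energy of 13.6 kcal/mol at B3LYP-D3(BJ)/def2-TZVP//B3LYP-D3(BJ)/def2-SVP in the gas phase, in electronic energy, between the separate, relaxed molecules of the two sides. The third level brings a reaction energy of 18.4 kcal/mol at ωB97X-D/6-311+G(d,p)//B3LYP-D3(BJ)/def2-SVP in the gas phase, in electronic energy, between the separate, relaxed molecules of the two sides.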